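Look at the step as drawn: `CC(C)(C)[N:5]=[N+:7]=[N-:9].C/[CH:2]=[CH:4]/CO>>CC(C)(C)[N:5]1[N:7]=[N:9][C@@H:4](CO)[C@@H:2]1C`. Start with the groups on the reacting atoms. On the azide, N5 carries a tert-butyl group, N7 bears the formal plus charge, and N9, at the open end of the chain, bears the formal minus charge. On the alkene, C2 carries a methyl group and C4 carries a hydroxymethyl group. Reading across the arrow, you see that N5-C2 and N9-C4 are the new bonds, C2-C4 and N5-N7 each drop to a single bond, and a ring of five atoms closes. As drawn, from left to right, this step is a 1,3-dipolar cycloaddition of an azide to an alkene.

Now for the question of today: how high is the barrier? Which number do you quote, when one saddle point can be given in several kinds of energy and from two starting points? Let us take these in turn.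

Start with the bare number. Throughout, the level is ωB97M-V/def2-TZVP//B3LYP-D3(BJ)/def2-SVP in the gas phase, the energies are given in electronic energy and a barrier is counted from the separated molecules, unless something else is named. The calculation gives a barrier that comes to 19.9 kcal/mol in electronic energy above the separated molecules at ωB97M-V/def2-TZVP//B3LYP-D3(BJ)/def2-SVP in the gas phase.

What happens when you let the molecules vibrate? Zero-point energy brings you to a barrier that comes to 21.1 kcal/mol in electronic energy with zero-point energy above the separated molecules at ωB97M-V/def2-TZVP//B3LYP-D3(BJ)/def2-SVP in the gas phase. And enthalpy? Here the saddle point has a barrier that comes to 20.6 kcal/mol in enthalpy above the separated molecules at ωB97M-V/def2-TZVP//B3LYP-D3(BJ)/def2-SVP in the gas phase. Free energy is the next kind, and there you meet a barrier that comes to 33.9 kcal/mol in free energy (harmonic, 1 atm) above the separated molecules at ωB97M-V/def2-TZVP//B3LYP-D3(BJ)/def2-SVP in the gas phase.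

That number treats every vibration as harmonic, so what is the alternative? The treatment of low modes after Grimme places the entropy of each vibration between that of a harmonic oscillator and that of a free rotor, the softer the vibration the closer to the rotor, while zero-point energy and enthalpy stay harmonic. With that treatment in place, you arrive at a barrier that comes to 34.7 kcal/mol in free energy (low modes after Grimme, 1 atm) above the separated molecules at ωB97M-V/def2-TZVP//B3LYP-D3(BJ)/def2-SVP in the gas phase.

What about the standard state? Take the harmonic treatment again, and you find a barrier that comes to 32.0 kcal/mol in free energy (harmonic, 1 M) above the separated molecules at ωB97M-V/def2-TZVP//B3LYP-D3(BJ)/def2-SVP in the gas phase. The treatment after Grimme, on that same standard state, has a barrier that comes to 32.8 kcal/mol in free energy (low modes after Grimme, 1 M) above the separated molecules at ωB97M-V/def2-TZVP//B3LYP-D3(BJ)/def2-SVP in the gas phase.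

So far, every barrier has started from the separated molecules. Can you start anywhere else? You can, because the two partners also form a complex. Counting from there, the calculation arrives at a barrier that comes to 25.7 kcal/mol in electronic energy above the complex of the two partners at ωB97M-V/def2-TZVP//B3LYP-D3(BJ)/def2-SVP in the gas phase. The same zero, in free energy after Grimme, carries a barrier that comes to 27.2 kcal/mol in free energy (low modes after Grimme, 1 atm) above the complex of the two partners at ωB97M-V/def2-TZVP//B3LYP-D3(BJ)/def2-SVP in the gas phase.

How far apart do the two zeros lie? Take the double-zeta geometry calculation for that question.

Counted from the complex of the two partners the barrier in electronic energy at B3LYP-D3(BJ)/def2-SVP in the gas phase is 8.9 kcal/mol higher than counted from the separated molecules. One caution: in a basis of this size each partner borrows the other's basis functions once the two are close, which lowers the complex and the transition state by a few kcal/mol against the separated molecules (basis-set superposition).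

Where does the step lead? The step has a -24.8 kcal/mol reaction energy in electronic energy between the minima at the two ends of the path at ωB97M-V/def2-TZVP//B3LYP-D3(BJ)/def2-SVP in the gas phase. The path also has a -19.0 kcal/mol reaction energy in electronic energy between the minima at the two ends of the path at B3LYP-D3(BJ)/def2-SVP in the gas phase.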